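At the reactant end of the path, before any bond has started to change, the molecule is an open chain with no ring in it. The step as drawn is `N#CC/[CH:3]=[CH:2]\[O:7][CH2:1][C:9]#[CH:4]>>N#CC[C@H:3]([CH:4]=[C:9]=[CH2:1])[CH:2]=[O:7]`. The step drawn here, read from left to right, is a propargyl Claisen-type [3,3]-sigmatropic rearrangement to an allene.

Read the reactant along its chain. A cyano group ends the chain, and its carbon is joined to a methylene group that stands on C3. C3 carries that cyanomethyl group and one hydrogen, and a double bond joins it to C2. C2 carries one hydrogen and is bonded to the ether oxygen O7. The cyanomethyl group and O7 stand cis to each other across that double bond, as drawn. O7 is bonded in turn to the methylene carbon C1, and C1 to C9, the inner carbon of a triple bond whose outer carbon, C4, bears one hydrogen. The stretch C3, C2, O7, C1, C9, C4 holds six atoms, and its two end atoms, C3 and C4, are unbonded in the reactant.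

One bond forms and one breaks. C3-C4 forms, joining the two ends of that stretch, and O7-C1 breaks, cutting the ether link. The other four bonds of the stretch change order. C2-O7 rises to a double bond, which makes C2 and O7 an aldehyde group. C3-C2 drops to a single bond. C1-C9 rises to a double bond. C9-C4, a triple bond in the reactant, is a double bond in the product.

In the product C3 is a stereocentre as drawn, with four different groups on it: hydrogen, the cyanomethyl group, the aldehyde carbon C2 and the allene carbon C4. C4 carries one hydrogen, C9 stands at the centre of the allene, and C1 is its methylene end. The cyano group stays as it is drawn in the reactant, and its methylene group stands next to the reacting atom C3 in both structures. At the saddle point the reacting atoms C3, C2, O7, C1, C9 and C4 form a ring of six atoms.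

Energies are electronic, at B3LYP-D3(BJ)/def2-SVP in the gas phase, counted from the minimum at the reactant end of the path; how far a bond has come means the share made of its change in Wiberg bond order between the path's two ends. The step has a barrier of 26.3 kcal/mol and a reaction energy of -25.1 kcal/mol. The saddle point in numbers: C3-C4 2.30 Å (bond order 0.29) and O7-C1 1.86 Å (bond order 0.48). There the two forming and breaking bonds have come 39% of their way on the mean; in its class, 150 steps computed alike, the median is 39% and eight of ten lie between 32% and 40%: this step lies at that median. These steps split at their median reaction energy, -23.1 kcal/mol: the more downhill half has its saddle points at a median of 37%, the other half at 40%: in this class the bonds have come less far at the saddle points of the more downhill steps; this step is of the more downhill half. From class to class: of the 159 classes computed alike, the third whose median reaction energies are the most downhill (-108.0 kcal/mol to -34.6 kcal/mol) has its classes' saddle points at a median of 26%, the middle third 39%, the third at the uphill end (-9.5 kcal/mol to +38.3 kcal/mol) 51%; this step's class, at -23.1 kcal/mol, is of the middle third; for related steps textbooks know this direction, the more downhill the earlier the saddle point, as the Hammond postulate. A next step of this step's class has 7 points to allow for around the class's median: eight of ten or more of its steps keep within that; less far the more downhill that next step is.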